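I start with the drawing. One partner is `C/[N+:2]([CH2-:4])=[CH:7]/C`. N2 bears a methyl group and a formal positive charge. C4 is a methylene end with a formal negative charge. C7 is double-bonded to N2 and carries a methyl group. The other partner is `c1ccc(C[C:3]#[CH:9])nc1`. C9 is the terminal carbon of the triple bond and carries only hydrogen. C3 is its neighbour and carries a methylene link to a pyridine ring. That ring takes no part in the bonds that change.

So each partner offers one substituted reacting carbon, C7 and C3, and one unsubstituted, C4 and C9. I count two ways to join them.

One way is `C/[N+:2]([CH2-:4])=[CH:7]/C.c1ccc(C[C:3]#[CH:9])nc1>>C[N:2]1[CH2:4][CH:9]=[C:3](Cc2ccccn2)[C@@H:7]1C`. Here C7-C3 forms and C4-C9 forms. This is the substituted carbon at substituted carbon path. Its product is `C[C@H:7]1[C:3](Cc2ccccn2)=[CH:9][CH2:4][N:2]1C`, where C3 and C7 are ring neighbours. The other way is `C/[N+:2]([CH2-:4])=[CH:7]/C.c1ccc(C[C:3]#[CH:9])nc1>>C[N:2]1[CH2:4][C:3](Cc2ccccn2)=[CH:9][C@H:7]1C`. Here C7-C9 forms and C4-C3 forms. This is the substituted carbon at unsubstituted carbon path. Its product is `C[C@@H:7]1[CH:9]=[C:3](Cc2ccccn2)[CH2:4][N:2]1C`, where C3 stands next to C4 and C9 stands next to C7. Both products hold a five-membered ring. C7-N2 drops to a single bond and C3-C9 drops to a double bond on both paths. The same atoms react, and only the pairing differs.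

What should the pairing do to the barrier? The forecaster reasoned that neither partner carried a strongly polarizing group near the reacting atoms. It argued that no electronic bias would steer the pairing. It thought that geometry would be what remained. The methyl group and the pyridylmethyl arm would meet on adjacent forming centers when C7 approached C3. Pairing C7 with C9 should spread the two groups across the ring. The forecaster expected that the substituted carbon at unsubstituted carbon path would have the lower barrier.

Here the level is ωB97M-V/def2-TZVP//B3LYP-D3(BJ)/def2-SVP in the gas phase, energies are told in electronic energy and a barrier is measured from the separated molecules, save where something else is named. The blind forecast that the substituted carbon at unsubstituted carbon path would have the lower barrier does not hold: the barrier in electronic energy above the separated molecules at ωB97M-V/def2-TZVP//B3LYP-D3(BJ)/def2-SVP in the gas phase on the substituted carbon at substituted carbon path, 1.1 kcal/mol, and that on the substituted carbon at unsubstituted carbon path, 1.5 kcal/mol, are about the same.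

I want the gap as a number of its own. The barrier in electronic energy above the separated molecules at ωB97M-V/def2-TZVP//B3LYP-D3(BJ)/def2-SVP in the gas phase of the substituted carbon at unsubstituted carbon path and that of the substituted carbon at substituted carbon path lie 0.4 kcal/mol apart, which counts as about the same. The substituted carbon at substituted carbon path and the substituted carbon at unsubstituted carbon path lie too close to name a winner.

Now I go to the saddle points and ask how far the new bonds have come. At each transition state the reacting atoms form a ring of five atoms. I fix my terms here: charges are IAO charges and bond orders are Wiberg bond orders in the IAO basis, at B3LYP-D3(BJ)/def2-SVP.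

I take the pairing of C7 with C3 and read its lengths. The saddle point shows lengths of 2.46 Å for C7-C3 and 2.49 Å for C4-C9 at the transition state of the substituted carbon at substituted carbon path. On progress, C4-C9 and C7-C3 are about equally far along at the transition state of the substituted carbon at substituted carbon path.

Now the pairing of C7 with C9. Its saddle point has lengths of 2.48 Å for C7-C9 and 2.48 Å for C4-C3 at the transition state of the substituted carbon at unsubstituted carbon path. I ask the same question of these two bonds, and at the transition state of the substituted carbon at unsubstituted carbon path, C4-C3 and C7-C9 are about equally far along.

Where do these saddle points lie along the way from the partners to the ring? The transition state is early in both paths.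

Next I look at the charges, and I begin with the partner that carries N2. The two paths are about the same in the charge on C7 and the charge on C4, all at the transition state.

The two carbons of the triple bond are what I set side by side. One saddle point has C3 with a charge of -0.08 e at the transition state of the substituted carbon at substituted carbon path, and beside it C9 with a charge of -0.27 e. The other has C3 with a charge of -0.07 e at the transition state of the substituted carbon at unsubstituted carbon path, and beside it C9 with a charge of -0.28 e.

I turn to the two products, each with its five-membered ring. The reaction energy in electronic energy between the separate, relaxed molecules of the two sides at ωB97M-V/def2-TZVP//B3LYP-D3(BJ)/def2-SVP in the gas phase on the substituted carbon at substituted carbon path, -85.9 kcal/mol, and that on the substituted carbon at unsubstituted carbon path, -85.7 kcal/mol, are about the same.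

One more look at the two barriers remains. The barrier in electronic energy above the separated molecules at B3LYP-D3(BJ)/def2-SVP in the gas phase on the substituted carbon at substituted carbon path, -2.2 kcal/mol, and that on the substituted carbon at unsubstituted carbon path, -1.3 kcal/mol, are about the same.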